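`CS[C:7](=[S:1])[O:9][CH2:2][C@H:4](C)c1ccccc1`

The bonds that have to be made and broken join H4, S1, C4, C2, O9 and C7 in the reaction `CS[C:7](=[S:1])[O:9][CH2:2][C@H:4](C)c1ccccc1>>CS[C:7]([SH:1])=[O:9].C[C:4](c1ccccc1)=[CH2:2]`. As drawn, from left to right, this step is a Chugaev elimination.

The reactant `CS[C:7](=[S:1])[O:9][CH2:2][C@H:4](C)c1ccccc1` is a single molecule, a xanthate ester. Its thiocarbonyl carbon, C7, has three neighbours: S1 by a double bond, O9 by a single bond, and a second sulfur that bears a methyl group. That methylthio sulfur stands outside the reacting atoms and keeps both of its bonds in this step. O9 links C7 to C2, a methylene carbon with two hydrogens of its own. C2 is bonded to C4, the stereocentre of the molecule, which carries a methyl group, a phenyl ring and the hydrogen H4. S1 is bonded to C7 alone and bears no hydrogen in the reactant.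

H4-S1 forms and H4-C4 breaks, passing the hydrogen from carbon to sulfur. C2-O9 breaks, and this parts the molecule into two fragments. C4-C2 rises to a double bond. O9-C7 rises to a double bond, and C7-S1 drops to a single bond. At the saddle point the reacting atoms form a ring of six atoms: S1, C7, O9, C2, C4 and H4.

The products are `CS[C:7](=[O:9])[SH:1]`, where S1 now bears the former H4 and C7 is a carbonyl carbon that still carries the methylthio group, and `[CH2:2]=[C:4](C)c1ccccc1`, where a new carbon-carbon double bond ends in the methylene C2 and C4, with its methyl group and phenyl ring, is a stereocentre no longer.

Both barriers are electronic energies in the gas phase, counted from the reactant at its lowest located minimum, on geometries from B3LYP-D3(BJ)/def2-SVP. At M06-2X/def2-TZVP this step's barrier is 44.3 kcal/mol, at ωB97M-V/def2-TZVP 43.4 kcal/mol: a move by -0.9 kcal/mol. Among the 73 steps of its class computed alike the median move is -1.6 kcal/mol; between -2.0 kcal/mol and -1.1 kcal/mol lie eight of ten: this step lies over the upper end of that span. What to allow for on a next step of this class computed alike: 0.5 kcal/mol around the barrier at M06-2X/def2-TZVP with the class's median added, as in eight of ten or more of these steps. For this step the sum is 42.7 kcal/mol and the barrier at ωB97M-V/def2-TZVP 43.4 kcal/mol: 0.7 kcal/mol apart, outside the allowance; with nothing added the two barriers lie 0.9 kcal/mol apart; this step is one of the 73 steps counted.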